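`C[Si](C)(C)[c:6]1[cH:9][cH:4]oc(=O)[cH:2]1.FC(F)[C:3]#[CH:5]`

A trimethylsilyl group sits on C6 of the pyrone ring in `C[Si](C)(C)c1ccoc(=O)c1`, and a difluoromethyl group sits on C3 of the alkyne `C#CC(F)F`; with its atoms labelled, the whole step is `C[Si](C)(C)[c:6]1[cH:9][cH:4]oc(=O)[cH:2]1.FC(F)[C:3]#[CH:5]>>C[Si](C)(C)[C:6]1=[CH:9][C@H:4]2OC(=O)[C@@H:2]1[CH:5]=[C:3]2C(F)F`. The step drawn here, read from left to right, is a Diels-Alder reaction of a 2-pyrone with an alkyne.

The pyrone is a six-membered ring of five carbons and one oxygen. From the ring oxygen it runs through C4, C9, C6 and C2 to the carbonyl carbon, which is bonded back to that oxygen. C4 bears one hydrogen and is bonded to the ring oxygen. C2 also bears one hydrogen and is bonded to the carbonyl carbon. C4 and C2 are the two reacting ends of the four-carbon stretch C2, C6, C9, C4. C6 is bonded to C2, and C9, which bears one hydrogen, links C6 to C4. The trimethylsilyl group therefore stands on an inner atom of that stretch, next to the reacting atom C2. As drawn, the stretch has double bonds at C2-C6 and C9-C4, joined by the single bond C6-C9. The alkyne is terminal: C5 bears one hydrogen, C3 bears the difluoromethyl group, and C5-C3 is the triple bond.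

Two bonds form. The new bond C2-C5 joins the hydrogen-bearing alkyne carbon to the pyrone carbon next to the carbonyl carbon. The new bond C4-C3 joins the substituted alkyne carbon to the pyrone carbon next to the ring oxygen. C5-C3 drops to a double bond, C2-C6 and C9-C4 drop to single bonds, and C6-C9 rises to a double bond. The product `C[Si](C)(C)[C:6]1=[CH:9][C@H:4]2OC(=O)[C@@H:2]1[CH:5]=[C:3]2C(F)F` holds a new six-membered carbon ring, C2, C5, C3, C4, C9, C6, bridged across C2 and C4 by the ester group.

Barriers from the separated molecules, in electronic energy, in the gas phase, on geometries optimised at B3LYP-D3(BJ)/def2-SVP. -9.2 kcal/mol: by so much this step's barrier moves from B3LYP/def2-SVP, 23.5 kcal/mol, to B3LYP-D3(BJ)/def2-SVP, 14.3 kcal/mol. For that change the class's median is -10.0 kcal/mol over 77 steps computed alike; eight of ten lie between -11.0 kcal/mol and -8.9 kcal/mol; this step lies inside that span. For a next step of this class computed alike: add the class's median to the barrier at B3LYP/def2-SVP and allow for 1.1 kcal/mol: in eight of ten or more of these steps the sum lay that near the barrier at B3LYP-D3(BJ)/def2-SVP. For this step too the sum came within the allowance: 13.5 kcal/mol, 0.8 kcal/mol from its barrier at B3LYP-D3(BJ)/def2-SVP; taken as it is, the barrier at B3LYP/def2-SVP misses that at B3LYP-D3(BJ)/def2-SVP by 9.2 kcal/mol; this step is one of the 77 steps counted.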